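What sits on the reacting atoms in `CC[C:7]#[N+:3][CH2-:6].COC[N:5]=[CH2:8]>>CC[C:7]1=[N:3][CH2:6][N:5](COC)[CH2:8]1`? C7 carries an ethyl group and is bonded to N3, which bears the formal positive charge. C6 is a methylene end with the formal negative charge, and it is bonded to N3 as well. In the other molecule, N5 carries a methoxymethyl group, and C8 is a methylene end doubly bonded to N5. Partner A is `[CH2-:6][N+:3]#[C:7]CC`, which bears N3, C6 and C7, and partner B is `[CH2:8]=[N:5]COC`, which bears N5 and C8. The step drawn here, read from left to right, is a 1,3-dipolar cycloaddition of a nitrile ylide to an imine.

Two bonds form, C7-C8 and C6-N5, while C8-N5 drops to a single bond and C7-N3 drops from a triple to a double bond. The product `CCC1=NCN(COC)C1` holds a five-membered ring. The drawing leaves the rest open. How long are the new bonds at the transition state? Which partner gives electrons? How high is the barrier?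

Take the lengths to begin with. The optimised structure has C7-C8 at 2.27 Å and C6-N5 at 2.53 Å at the transition state. The product end supplies the reference, with a C7-C8 distance of 1.52 Å at the product end of the path and a C6-N5 distance of 1.47 Å. Lengths alone leave the bonding unmeasured. By bond order is meant the Wiberg bond order in the IAO basis, by charge the IAO charge, at B3LYP-D3(BJ)/def2-SVP. How far has each new bond come? C7-C8 has made 30% of its change in bond order at the transition state, and C6-N5 has made 18% of its change in bond order. What remains of the bonds already present? The same structure has a bond order of 1.68 for C8-N5 and a bond order of 1.52 for C6-N3. Where does this point lie between reactant and product? On average the two forming bonds stand at 24% of their change in bond order, and this is an early transition state.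

Next comes the flow of electrons. Partner A has given up 0.19 e of charge at the transition state, and partner B has taken up 0.19 e of charge at the transition state. Does N5 show any of that? The path shows a charge of -0.26 e on N5 at the reactant end of the path and a charge of -0.36 e on N5 at the transition state. Which pairing of frontier orbitals lies closer? The gap from the HOMO of partner A to the LUMO of partner B at B3LYP-D3(BJ)/def2-SVP, 4.7 eV, is smaller than the gap from the HOMO of partner B to the LUMO of partner A at B3LYP-D3(BJ)/def2-SVP, 6.8 eV.

What does it cost to bend each partner into shape? That question calls for energies. Energies are given in free energy (harmonic, 1 M) at ωB97X-D/def2-SVP//B3LYP-D3(BJ)/def2-SVP in the gas phase, unless something else is named, and a barrier is counted from the complex of the two partners. The electronic distortion energy of partner B at B3LYP-D3(BJ)/def2-SVP in the gas phase, 7.0 kcal/mol, is smaller than that of partner A, 8.7 kcal/mol. What do the two bent molecules gain from each other? The calculation finds an electronic interaction energy of -14.0 kcal/mol between the two distorted partners at the transition state at B3LYP-D3(BJ)/def2-SVP in the gas phase.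

How high, then, is the barrier? The climb comes out as a barrier in free energy (harmonic, 1 M) above the complex of the two partners at ωB97X-D/def2-SVP//B3LYP-D3(BJ)/def2-SVP in the gas phase that comes to 11.3 kcal/mol. And where does the step end? The path closes with a reaction energy in free energy (harmonic, 1 M) between the minima at the two ends of the path at ωB97X-D/def2-SVP//B3LYP-D3(BJ)/def2-SVP in the gas phase that comes to -62.0 kcal/mol.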